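Question: how far along its path does the saddle point of the step `COC(=O)[N-:3][N+:4](C)=[CH2:9].N#CC[CH:8]=[CH2:2]>>COC(=O)[N:3]1[N:4](C)[CH2:9][CH2:2][C@H:8]1CC#N` lie, and where does that position stand among the steps of its class?

Answer: Two bonds are to be made: C9-C2 forms, and N3-C8 forms. Nothing breaks outright. Two double bonds give way: C9-N4 drops to a single bond, and C2-C8 drops to a single bond. These four changes close one ring from two open-chain molecules. The step drawn here, read from left to right, is a 1,3-dipolar cycloaddition of an azomethine imine to an alkene.

The azomethine imine is the partner that carries the charges as drawn: N3 has the formal negative charge and N4 the formal positive charge, and the two nitrogens are joined by a single bond. N3 bears a methoxycarbonyl group, whose carbonyl carbon is bonded directly to it. N4 bears a methyl group and is doubly bonded to C9, a methylene end with two hydrogens. The alkene is a terminal one. C2 is its methylene end, with two hydrogens and no substituent. C8 is its inner carbon, with one hydrogen and a cyanomethyl group: a methylene carbon next to C8 that carries the cyano group.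

Reading the labels across the step, the methylene end C9 of the one partner meets the methylene end C2 of the other, and N3, the nitrogen with the methoxycarbonyl group, meets C8, the carbon with the cyanomethyl group. The nitrogen-nitrogen bond remains a single bond in the product. The product has no formal charge on either nitrogen, and it holds a saturated ring of five atoms. Going round it, the sequence runs N3, N4, C9, C2, C8 and back to N3. Each substituent stays where it stood: methoxycarbonyl on N3, methyl on N4, cyanomethyl on C8. C8 is a stereocentre in the product, drawn as one configuration, and C9 and C2 are now two adjacent methylene groups. The saddle point treated here is of exo shape, and the path from it was followed down to both ends.

How far a bond has come means the share that it has made of its change in Wiberg bond order between the path's two ends; energies are electronic, at B3LYP-D3(BJ)/def2-SVP, in the gas phase, counted from the complex of the two partners. The step has a barrier of 8.0 kcal/mol and a reaction energy of -38.8 kcal/mol. The saddle point in numbers: C9-C2 2.24 Å (bond order 0.35) and N3-C8 2.26 Å (bond order 0.26). 31%: so far, on the mean, the two forming bonds have come at the saddle point; over 120 steps of the class, computed alike, the median is 31%, and the middle eight tenths run from 27% to 34%: this step lies inside that span. Cut in two at their median reaction energy, -37.5 kcal/mol, these steps stand so: the more downhill half has its saddle points at a median of 31%, the other half at 32%: within a point of each other: in this class the two halves do not part; this step is of the more downhill half. From class to class: of the 87 classes computed alike, the third whose median reaction energies are the most downhill (-107.9 kcal/mol to -31.5 kcal/mol) has its classes' saddle points at a median of 27%, the middle third 39%, the third at the uphill end (-9.5 kcal/mol to +39.7 kcal/mol) 51%; this step's class, at -37.5 kcal/mol, is of the first third; for related steps textbooks know this direction, the more downhill the earlier the saddle point, as the Hammond postulate. Eight of ten or more of the steps of this step's class keep within 4 points of its median; allow for as much on a next step of the class.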